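How high is the barrier for the substrate and the phthalimide oxyl in the reaction below, and how long are the two bonds to the transferred hydrogen at the transition state?

The structures as drawn are `C(=S)(SCC)[S:9][CH2:3]C(c1ccc(C(=O)NCc2ccccc2)cc1)=O.c1ccc2C(=O)[N:6](C(=O)c2c1)[O:7]>>c1cc(ccc1C(NCc1ccccc1)=O)C([CH:3][S:9]C(=S)SCC)=O.c1cc2C(=O)[N:6]([OH:7])C(c2cc1)=O`. Read left to right, the step is a hydrogen atom transfer to the phthalimide N-oxyl radical. In the substrate, C3 is a methylene carbon that bears H3, a second hydrogen, S9 and a ketone carbon. S9 is bonded to a thiocarbonyl carbon that also carries an ethylthio group. The ketone stands on a benzene ring, and para to it the ring bears a benzylamide group. In the phthalimide oxyl, the odd electron is drawn on O7, which is bonded to the imide nitrogen N6. On the right of the arrow, the former H3 is bonded to O7 and C3 bears the odd electron. The H3-O7 bond forms and the C3-H3 bond breaks.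

The forecaster saw the structures, the bonds that change, the method and what was asked, but no number. The forecaster reasoned that the carbon radical would be stabilized from both sides. It reasoned that the ketone would spread the odd electron onto its oxygen and that the lone pairs on S9 would donate into the half-filled orbital. It expected this to weaken the C3-H3 bond to below the strength of the new H3-O7 bond. It expected a moderately exothermic step and a somewhat early transition state. The forecaster pictured the C3-H3 bond as only moderately stretched. It expected the H3-O7 distance to be a little longer than the C3-H3 distance. The forecaster judged the oxyl radical to be electrophilic. It reasoned that the sulfur next to C3 would supply electron density at the transition state. It expected the ketone and the thiocarbonyl on S9 to reduce that help somewhat. The forecaster reasoned that loss of zero-point energy in the stretching mode would lower the barrier. It expected the tighter transition state to raise the free energy slightly.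

Turning to the calculation, gas-phase free energy (low modes after Grimme, at 298 K and 1 atm) is meant, counted from the two partners' complex. The energies and structures were obtained with OrbMol v2, a neural network potential. The potential imitates ωB97M-V/def2-TZVPD. The electronic energies were corrected by a small network trained on similar steps at the potential's target DFT level.

The computation yields a 24.0 kcal/mol barrier. The blind forecast of 8.0 kcal/mol for the barrier lies 16.0 kcal/mol under the calculated value. This step carries a 2.9 kcal/mol reaction energy, from start to end of the path, with the products still together as one complex. At this level, and from complex to complex, the step is uphill, so the guess of a moderately exothermic step does not hold. One conformer and arrangement of the partners was followed, and a lower one may exist.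

Next come the geometries. The optimised structures of the substrate side have an S9-C3 length of 1.79 Å at the start of the path, S9-C3 measuring 1.73 Å at the saddle and S9-C3 measuring 1.69 Å at the product end of the path. The other partner has an N6-O7 separation of 1.25 Å at the start of the path, N6-O7 measuring 1.32 Å in the transition state and N6-O7 measuring 1.37 Å at the path's product end.

For the bond that breaks, the calculation shows C3-H3 at 1.09 Å at the path's start and C3-H3 measuring 1.35 Å at the transition state. The guess of 1.25 Å for C3-H3 is 0.10 Å shorter than the calculated value. The bond that forms appears with H3-O7 of length 0.98 Å at the path's end and H3-O7 measuring 1.22 Å in the transition state. The forecast of 1.31 Å for H3-O7 is 0.09 Å longer than the calculated value. The correction enters the electronic energy only, and the thermal terms are the potential's own.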